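Which bonds have to be made and broken in `C[c:3]1o[c:8](C)[cH:7][cH:4]1.C1CC1[CH:9]=[S:1]>>C[C@@:3]12O[C@@:8](C)([CH:7]=[CH:4]1)[S:1][C@H:9]2C1CC1`, and what does the calculation give for the barrier of this step? As drawn, from left to right, this step is a hetero-Diels-Alder reaction of a diene with a thiocarbonyl compound. Two bonds have to be made, C3-C9 and C8-S1, and none breaks outright. C9-S1 drops to a single bond, as do C3-C4 and C7-C8, and C4-C7 rises to a double bond. The diene `C[c:3]1[cH:4][cH:7][c:8](C)o1` is a furan: a five-membered ring of one oxygen and four carbons, with C3 and C8 flanking the oxygen and each carrying a methyl group, and C4 and C7 each carrying a hydrogen. The thiocarbonyl compound `[S:1]=[CH:9]C1CC1` has its carbon-sulfur double bond C9-S1 on a cyclopropyl group: C9 carries that group and one hydrogen, and S1 carries nothing further. The product has a new six-membered ring of C3, C4, C7, C8, S1 and C9, with the oxygen bridging C3 and C8; C3 now bears methyl, oxygen, C4 and C9, and C8 bears methyl, oxygen, C7 and S1. On geometries from B3LYP-D3(BJ)/def2-SVP throughout: electronic energies in the gas phase, with barriers from the separated molecules. The barrier of this step: 6.2 kcal/mol at B3LYP-D3(BJ)/def2-SVP; 10.0 kcal/mol at B3LYP-D3(BJ)/def2-TZVP; the move, +3.8 kcal/mol. The median move among 148 steps of its class computed alike is +3.6 kcal/mol; eight of ten are found in the span from +2.6 kcal/mol to +4.5 kcal/mol: this step lies inside that span. For a next step computed alike expect the barrier at B3LYP-D3(BJ)/def2-TZVP within 1.0 kcal/mol of its barrier at B3LYP-D3(BJ)/def2-SVP plus the class's median: among the steps counted the allowance covered eight of ten or more. Left as they are, this step's two barriers are 3.8 kcal/mol apart; counting the median in, the sum is 9.8 kcal/mol, the distance 0.2 kcal/mol: within the allowance. This step does not belong to the 148 steps counted.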